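Note to self on this one. What the forecaster could see: the structures and the bonds that change. What it could not see: any number from the calculation.

The step as drawn: `[Br:7][CH2:6]CCC[N:1](Cc1cc(ccc1)[N+]([O-])=O)C[C@H]1[C@@H]([C@H]([C@H](O)[C@@H](CO)O1)O)O>>[C@@H]1(O)[C@@H](O)[C@@H](O[C@H](CO)[C@H]1O)C[N+:1]1(CCC[CH2:6]1)Cc1cc(ccc1)[N+](=O)[O-].[Br-:7]`. In kind, the step is a displacement of bromide by an amine of the same chain, which closes a ring.

Reading the drawing: N1 carries three carbon arms. One arm is a nitrobenzyl group. Another is a methylene group on a six-membered oxygen ring that bears three hydroxyl groups and a hydroxymethyl group. The third is a four-carbon chain ending at C6, which holds Br7. N1-C6 forms and C6-Br7 breaks. The reactant is neutral overall. The product has a new five-membered ring and a positive charge on nitrogen, with bromide apart as the anion.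

The forecaster reasoned that this step would separate charge with nothing outside the molecule to help. The forecaster expected that to raise the barrier and to stretch the carbon-bromine bond at the saddle point. Other features should pull the opposite way. Bromide should leave easily, the primary carbon should be open to attack, and closing a five-membered ring should cost little. The cationic nitrogen should also stay close to the anion and offset part of the charge separation. The forecaster judged that these two sides would net out to one figure for the barrier. It expected the carbon-bromine bond to be stretched well beyond its normal length, and it expected the forming N1-C6 bond to be fairly advanced.

Now the calculation. Energies and coordinates were taken from the neural network potential OrbMol v2. The zero is the minimum on the reactant side, in gas-phase free energy (298 K and 1 atm, low modes after Grimme).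

The step comes out with a barrier of 27.7 kcal/mol. The blind forecast of 22.0 kcal/mol for the barrier ended up 5.7 kcal/mol too low. Next comes a 5.3 kcal/mol reaction energy, between the path's two minima, where the products stay together as an ion pair. The path started from a single initial conformer.

On to the bonds. GFN2-xTB supplied the bond orders, of Wiberg's kind. The two changing bonds carry a bond order of 0.37 for N1-C6 at the saddle point and a bond order of 0.50 for C6-Br7.

For the leaving bond the calculation finds C6-Br7 of length 1.95 Å at the reactant end of the path, then C6-Br7 at 2.54 Å at the saddle. The forecast of 2.55 Å for C6-Br7 lay 0.01 Å too long.

For the new bond the optimised structures give N1-C6 at 1.54 Å at the product end, then N1-C6 at 2.00 Å at the transition state. The forecast of 2.05 Å for N1-C6 ended up 0.05 Å too long. The potential approximates ωB97M-V in def2-TZVPD. The reaction energy is uphill only because nothing solvates the ions in the gas phase: in a polar solvent such a ring closure runs downhill, to the ammonium salt.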